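Two bonds have to break in `CC(C)=[C:6]1[O:7][C:1](=O)[C@@H:5]1c1ncco1>>CC(C)=[C:6]=[CH:5]c1ncco1.O=[C:1]=[O:7]`: C5-C1 and O7-C6. The step drawn here, read from left to right, is a loss of carbon dioxide from a 4-alkylidene beta-lactone to an allene. The reactant `CC(C)=[C:6]1[O:7][C:1](=O)[C@@H:5]1c1ncco1` is a lactone built on a four-membered ring, whose ring atoms are one oxygen and three carbons. C1 is the carbonyl carbon, bonded to O7 and C5, with its second oxygen outside the ring. O7 links C1 to C6, and C6 carries an exocyclic double bond to a carbon with two methyl groups. C5 is also bonded to C6. It bears one hydrogen and an oxazole ring, attached through the carbon between that ring's nitrogen and oxygen, and it is the stereocentre of the reactant as drawn. Breaking C5-C1 and O7-C6 opens the four-membered ring and divides the molecule into two fragments. One fragment holds C1, O7 and the carbonyl oxygen: this is carbon dioxide, `O=[C:1]=[O:7]`, in which C1-O7 rises to a double bond. The other is the allene `CC(C)=[C:6]=[CH:5]c1ncco1`, in which C5-C6 rises to a double bond and C6 stands between two double bonds. The stereocentre drawn at C5 is gone. All energies are electronic energies in the gas phase; a reaction energy is the difference between the separate, relaxed molecules of the two sides; both levels are run on one set of geometries, from B3LYP-D3(BJ)/def2-SVP. From B3LYP-D3(BJ)/def2-SVP to B3LYP-D3(BJ)/def2-TZVP this step's reaction energy goes from -3.0 kcal/mol to -9.9 kcal/mol: the reaction energy shifts by -6.9 kcal/mol. For this class (60 counted steps), shifts run from -7.3 kcal/mol to -5.8 kcal/mol in eight cases of ten, with a median of -6.2 kcal/mol; this step is among those counted and lies inside that span. For a further step of this class, the reaction energy at B3LYP-D3(BJ)/def2-TZVP is estimated as the one at B3LYP-D3(BJ)/def2-SVP less 6.2 kcal/mol, give or take 1.1 kcal/mol, as far as that span reaches from the median; the margin is on the shift between the two levels alone, not on how accurate either level is. Worked on this step, -3.0 kcal/mol less 6.2 kcal/mol makes -9.2 kcal/mol, against -9.9 kcal/mol at B3LYP-D3(BJ)/def2-TZVP; the difference, 0.7 kcal/mol, is inside the margin.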